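Notes to self on the sulfone pair. Two five-membered rings to compare: `O=[S:7]1(=O)[CH2:5][C:3](F)=[CH:4][C@H:6]1c1ccccc1` and `O=[S:7]1(=O)[CH2:5][C:3](C(F)(F)F)=[CH:4][C@H:6]1c1ccccc1`. In both, S7 carries two oxygens and is bonded to C5 and C6. C5 is a plain methylene, C6 bears the phenyl group, and C3 and C4 share the ring double bond. The one thing that differs is the group on C3: fluoro in one member, trifluoromethyl in the other. C3 has no bond to S7, but it is bonded to C5. The varied group therefore sits next to a carbon that loses its bond to sulfur.

What must happen, read from the drawing: C5-S7 and C6-S7 break and sulfur dioxide leaves. C5-C3 rises to a double bond, C4-C6 rises to a double bond, and C3-C4 drops to a single bond. That leaves the dienes `C=C(F)/C=C\c1ccccc1` and `C=C(/C=C\c1ccccc1)C(F)(F)F`.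

What would the group do from C3? The forecaster reasoned that its effect would be electronic and would reach the neighbouring C5. It reasoned that electrons of the breaking bonds would flow into the developing diene. The trifluoromethyl group should absorb some of that charge by inductive withdrawal. The fluoro group should withdraw too, but its lone pairs would feed the pi system and offset part of that effect. The forecaster expected the two barriers to be close, with the trifluoromethyl member the lower one by a small gap.

What follows is electronic energy at ωB97M-V/def2-TZVP on geometries from B3LYP-D3(BJ)/def2-SVP in the gas phase wherever nothing else is named, with each barrier counted from the reactant at its lowest located minimum. The blind forecast that the trifluoromethyl member would have the lower barrier does not hold: the barrier in electronic energy above the reactant at its lowest located minimum at ωB97M-V/def2-TZVP//B3LYP-D3(BJ)/def2-SVP in the gas phase for the trifluoromethyl member, 35.4 kcal/mol, is higher than that for the fluoro member, 32.8 kcal/mol. As for the margin, the blind forecast of 1.5 kcal/mol for the gap by which the trifluoromethyl member would lie below the other, both barriers taken in electronic energy above the reactant at its lowest located minimum at ωB97M-V/def2-TZVP//B3LYP-D3(BJ)/def2-SVP in the gas phase, came out 4.1 kcal/mol too large. Set side by side, the barrier in electronic energy above the reactant at its lowest located minimum at ωB97M-V/def2-TZVP//B3LYP-D3(BJ)/def2-SVP in the gas phase of the trifluoromethyl member lies 2.6 kcal/mol above that of the fluoro member.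

Now the transition states, bond by bond. The group on C3 stands next to C5. The bond to ask about next is C5-S7. Charges are IAO charges and bond orders are Wiberg bond orders in the IAO basis, at B3LYP-D3(BJ)/def2-SVP. For this bond, the share of its change in bond order that C5-S7 has made at the transition state of the fluoro member, 43%, is smaller than that at the transition state of the trifluoromethyl member, 49%. Within one member, the two sulfur bonds can also be set against each other: C6-S7 is further along than C5-S7 at the transition state of the trifluoromethyl member. Next comes the other bond to sulfur, C6-S7, with the charges on C6 and S7. The two members are about the same in the share of its change in bond order that C6-S7 has made, the charge on C6 and the charge on S7, all at the transition state.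

Where along the path does the saddle point sit? The transition state is central in both members. And the whole step, from ring to separated products? The reaction energy in electronic energy between the separate, relaxed molecules of the two sides at ωB97M-V/def2-TZVP//B3LYP-D3(BJ)/def2-SVP in the gas phase for the trifluoromethyl member, 17.5 kcal/mol, is higher than that for the fluoro member, 15.9 kcal/mol. A second look at the two barriers: the barrier in electronic energy above the reactant at its lowest located minimum at B3LYP-D3(BJ)/def2-SVP in the gas phase for the fluoro member, 17.7 kcal/mol, is lower than that for the trifluoromethyl member, 20.1 kcal/mol.

Back to C5, the atom beside the varied group, and to its charge. The charge on C5 at the transition state of the fluoro member, -0.40 e, is more negative than that at the transition state of the trifluoromethyl member, -0.34 e. Which way does the charge on C5 go with the barrier in this pair?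

In this pair the lower barrier in electronic energy above the reactant at its lowest located minimum at ωB97M-V/def2-TZVP//B3LYP-D3(BJ)/def2-SVP in the gas phase goes with the more negative charge on C5 at the transition state.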